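`CC(C)(C)[S@:7](=[O:6])[S:8][CH2:4]C#N>>CC(C)(C)[S:7][OH:6].N#C[CH:4]=[S:8]`

`CC(C)(C)[S@:7](=[O:6])[S:8][CH2:4]c1cc(F)cc(F)c1>>CC(C)(C)[S:7][OH:6].Fc1cc(F)cc([CH:4]=[S:8])c1`

The two reactions shown share their class: either one, taken from left to right as drawn, is a syn elimination of a thiosulfinate over five centres, giving a thiocarbonyl compound and a sulfenic acid.

The one change: C4 bears a cyano group in the cyano member and a 3,5-difluorophenyl group in the 3,5-difluorophenyl member. Note for later: that group sits directly on C4, an atom whose bonds change, and it is on C4 on each side of each reaction. In the 3,5-difluorophenyl member a ring carbon makes the bond to C4, and the two fluorines are further off, on the ring.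

Left-hand side, both members: one molecule, the thiosulfinate. A tert-butyl group sits on S7, S7 carries O6 through a double bond, S7 is joined to S8, and S8 is joined to C4. C4 bears H4, a second hydrogen and the varied group.

Right-hand side, both members: two molecules. One is the sulfenic acid, with the tert-butyl group on S7 and the chain S7, O6, H4. The other is the thiocarbonyl compound, with S8 on C4, and C4 bearing one hydrogen and the varied group.

Bond changes, same for both: H4-O6 is the new bond. H4-C4 and S8-S7 are gone. C4-S8 rises to a double bond. S7-O6 drops to a single bond.

Which member has the lower, that is the more negative, reaction energy is said only for differences above 1.0 kcal/mol; right-hand side less left-hand side, taken between the separate, relaxed molecules of the two sides: that is either member's reaction energy; the four numbers rest on the structures optimised at B3LYP-D3(BJ)/def2-SVP; what is compared throughout is the electronic reaction energy in the gas phase.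

At B3LYP-D3(BJ)/def2-SVP the cyano member shows a reaction energy of 22.9 kcal/mol, the 3,5-difluorophenyl member one of 15.4 kcal/mol: a difference of 7.5 kcal/mol, and the 3,5-difluorophenyl member lies lower.

At B3LYP-D3(BJ)/def2-TZVP the reaction energy of the cyano member is 29.2 kcal/mol and that of the 3,5-difluorophenyl member 21.1 kcal/mol; the 3,5-difluorophenyl member's reaction energy is the lower of the two, by 8.1 kcal/mol.

On paper, the 3,5-difluorophenyl member's reaction forwards and the cyano member's backwards add up to an exchange, whose energy is the 3,5-difluorophenyl member's reaction energy less the cyano member's.

Putting B3LYP-D3(BJ)/def2-TZVP in place of B3LYP-D3(BJ)/def2-SVP shifts the cyano member's reaction energy by +6.3 kcal/mol and the 3,5-difluorophenyl member's by +5.7 kcal/mol; the difference reads -7.5 kcal/mol at B3LYP-D3(BJ)/def2-SVP and -8.1 kcal/mol at B3LYP-D3(BJ)/def2-TZVP and so changes by 0.6 kcal/mol.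

In this class, where 82 pairs of 64 reactions are counted, one reaction energy shifts by 7.2 kcal/mol and a pair's difference by 0.6 kcal/mol (median sizes); in eight pairs out of ten the difference changes by 1.4 kcal/mol at most; 65 pairs can be ranked at B3LYP-D3(BJ)/def2-SVP, and at B3LYP-D3(BJ)/def2-TZVP the ranking is unchanged in 58, reversed in none and lost, as too close, in 7; this pair is one of the pairs counted for the class.

In the case of one more pair from this class, estimate the difference at B3LYP-D3(BJ)/def2-TZVP by the one at B3LYP-D3(BJ)/def2-SVP; eight times out of ten the two lie within 1.4 kcal/mol; in 58 of the 65 ranked pairs the lower member stays the same; a difference changes by 0.6 kcal/mol in the median, a reaction energy on its own shifts by 7.2 kcal/mol: at least twice as much; what is measured is the change of level, not the error of either level.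

Held against that rule, this pair's difference changes by 0.6 kcal/mol, within the rule's 1.4 kcal/mol; at B3LYP-D3(BJ)/def2-SVP as at B3LYP-D3(BJ)/def2-TZVP, the lower reaction energy belongs to the 3,5-difluorophenyl member.

How often such an estimate holds was counted on some computed cases of the class; for further cases it may hold less often.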